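What can be taken from the drawing, before any energy? The step as drawn is `COC(=O)[C@:3]12[C@@H](C=O)[C@@H](C)[C@H:2]([CH:6]=[N:4]1)[N:5]=[N:7]2>>COC(=O)[C:3]1=[N:4][CH:6]=[CH:2][C@H](C)[C@@H]1C=O.[N:5]#[N:7]`. C3 carries the ester group and stands next to the ring carbon with the formyl group. C2 carries a hydrogen and stands next to the ring carbon with the methyl group. C3 and C2 are ring junctions, linked by three bridges of two atoms each: N7 and N5, N4 and C6, and the two substituted ring carbons. Two bonds break, C3-N7 and N5-C2, and N5 and N7 leave as dinitrogen. C3-N4 rises to a double bond, C2-C6 rises to a double bond, N5-N7 rises to a triple bond, and C6-N4 drops to a single bond. As drawn, from left to right, this step is a retro-Diels-Alder loss of dinitrogen from the bicyclic adduct of an azine and an alkene.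

The saddle point and the minima on both sides were optimised at B3LYP-D3(BJ)/def2-SVP, and each other level here is a single point on those structures. What has to be known? How high is the barrier at the level of the geometry? What does each other level do to that number? What reaction energy belongs to each level? The setting, unless another is named: electronic energy, B3LYP-D3(BJ)/def2-SVP, the gas phase; a barrier is measured from the reactant at its lowest located minimum.

What does the first other level do to the barrier? With B3LYP-D3(BJ)/def2-SVP as the reference, M06-2X/6-311+G(d,p)//B3LYP-D3(BJ)/def2-SVP gives a barrier, counted from the reactant at its lowest located minimum, that is 3.0 kcal/mol higher, in electronic energy in the gas phase. Now keep the basis set of that level and take another method. With B3LYP-D3(BJ)/def2-SVP as the reference, ωB97X-D/6-311+G(d,p)//B3LYP-D3(BJ)/def2-SVP gives a barrier, counted from the reactant at its lowest located minimum, that is 4.4 kcal/mol higher, in electronic energy in the gas phase. Next, keep that method and change the basis set. With B3LYP-D3(BJ)/def2-SVP as the reference, ωB97X-D/def2-SVP//B3LYP-D3(BJ)/def2-SVP gives a barrier, counted from the reactant at its lowest located minimum, that is 5.2 kcal/mol higher, in electronic energy in the gas phase. One level remains, with a method and a basis set of its own. With B3LYP-D3(BJ)/def2-SVP as the reference, ωB97M-V/def2-TZVP//B3LYP-D3(BJ)/def2-SVP gives a barrier, counted from the reactant at its lowest located minimum, that is 4.4 kcal/mol higher, in electronic energy in the gas phase.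

A shift leaves open how high the barrier stands. Which barrier belongs to each level, taken in the same order? For the saddle point as optimised, the calculation has a barrier of 6.3 kcal/mol above the reactant at its lowest located minimum, in electronic energy at B3LYP-D3(BJ)/def2-SVP in the gas phase. The first single point gives a barrier of 9.3 kcal/mol above the reactant at its lowest located minimum, in electronic energy at M06-2X/6-311+G(d,p)//B3LYP-D3(BJ)/def2-SVP in the gas phase. Next stands a barrier of 10.7 kcal/mol above the reactant at its lowest located minimum, in electronic energy at ωB97X-D/6-311+G(d,p)//B3LYP-D3(BJ)/def2-SVP in the gas phase. Then comes a barrier of 11.5 kcal/mol above the reactant at its lowest located minimum, in electronic energy at ωB97X-D/def2-SVP//B3LYP-D3(BJ)/def2-SVP in the gas phase. The remaining level gives a barrier of 10.7 kcal/mol above the reactant at its lowest located minimum, in electronic energy at ωB97M-V/def2-TZVP//B3LYP-D3(BJ)/def2-SVP in the gas phase.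

One question is still open: what energy separates the two sides of the step? For the optimised minima, the calculation has a -33.6 kcal/mol reaction energy between the separate, relaxed molecules of the two sides, in electronic energy at B3LYP-D3(BJ)/def2-SVP in the gas phase. The first single point gives a -36.3 kcal/mol reaction energy between the separate, relaxed molecules of the two sides, in electronic energy at M06-2X/6-311+G(d,p)//B3LYP-D3(BJ)/def2-SVP in the gas phase. Next stands a -35.4 kcal/mol reaction energy between the separate, relaxed molecules of the two sides, in electronic energy at ωB97X-D/6-311+G(d,p)//B3LYP-D3(BJ)/def2-SVP in the gas phase. Then comes a -31.4 kcal/mol reaction energy between the separate, relaxed molecules of the two sides, in electronic energy at ωB97X-D/def2-SVP//B3LYP-D3(BJ)/def2-SVP in the gas phase. The remaining level gives a -35.8 kcal/mol reaction energy between the separate, relaxed molecules of the two sides, in electronic energy at ωB97M-V/def2-TZVP//B3LYP-D3(BJ)/def2-SVP in the gas phase.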